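Read off the drawing: in `C[C:5](=[CH2:1])[N-:8][N+:6]#[C:3]C>>C[C:5]1=[N:8][N:6]=[C:3](C)[CH2:1]1` a methyl group is on C3 and another on C5, and those are the only substituents at the reacting atoms. As drawn, from left to right, this step is a 1,5-electrocyclisation of an N-vinyl nitrile imine.

Reactant, for my notes: one open chain, C1, C5, N8, N6, C3, in that order, with the two methyl carbons on top of those five atoms. C1 is a bare methylene end with its two hydrogens, double-bonded to C5. C5 is the vinyl carbon that holds the methyl group and the link to N8. N8 has no hydrogen, is bonded to C5 and N6 and nothing else, and carries the formal negative charge. N6 carries the formal positive charge and is triple-bonded to C3. C3 is the other end of the chain, with its methyl group as its one other neighbour. The molecule as a whole is neutral.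

Bond changes: C1 and C3 are the two ends of the chain, so joining them closes a ring of five atoms. C3-C1 forms; it is the one new bond, and no bond breaks. C5-C1 drops to a single bond. N8-C5 rises to a double bond. C3-N6, triple in the reactant, is a double bond in the product. N8-N6 is drawn single on both sides. The product carries no formal charges, and C1 is now the ring methylene between C3 and C5, each still with its methyl group.

The geometries come from B3LYP-D3(BJ)/def2-SVP; the barriers, electronic energies in the gas phase, count from the reactant at its lowest located minimum. 19.0 kcal/mol at B3LYP/def2-SVP, 17.7 kcal/mol at B3LYP-D3(BJ)/def2-SVP: this step's barrier moves by -1.3 kcal/mol between the two. The class's own record, 100 steps computed alike: a median move of -1.5 kcal/mol, eight of ten from -2.0 kcal/mol to -0.7 kcal/mol: this step lies inside that span. The barrier at B3LYP/def2-SVP with the class's median added came within 0.8 kcal/mol of the barrier at B3LYP-D3(BJ)/def2-SVP in eight of ten or more of these steps: allow for as much on a next step of the class. For this step too the sum came within the allowance: 17.5 kcal/mol, 0.2 kcal/mol from its barrier at B3LYP-D3(BJ)/def2-SVP; with nothing added the two barriers lie 1.3 kcal/mol apart; this step is one of the 100 steps counted.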